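Read on the labelled reaction `[CH2:9]=[N+:3]=[N-:1].CC(=O)c1ccc([C:8]#[CH:6])cc1>>CC(=O)c1ccc([C:8]2=[CH:6][CH2:9][N:3]=[N:1]2)cc1`, the bonds to be made are C9-C6 and N1-C8, and no pair of bonded atoms has to part. The step drawn here, read from left to right, is a 1,3-dipolar cycloaddition of a diazo compound to an alkyne. On the left stand two molecules. In diazomethane, C9 bears two hydrogens and a double bond to N3, which carries a formal positive charge; N3 is double-bonded in turn to N1, the terminal nitrogen, which carries a formal negative charge. The other reactant is a terminal alkyne: C6 bears one hydrogen and a triple bond to C8, and C8 is attached to a benzene ring with an acetyl group para to it. On the right stands a single molecule with a five-membered ring of three carbons and two nitrogens. In this ring, C9 is a methylene carbon between C6 and N3, and C8 is bonded to C6, N1 and the benzene ring. C9-N3 drops to a single bond, and C6-C8 drops to a double bond. The formal charges on N3 and N1 are gone in the product. One set of geometries, optimised at B3LYP-D3(BJ)/def2-SVP, serves both levels; reaction energies are differences between the separate, relaxed molecules of the two sides; the energies are electronic, in the gas phase. For this step the calculation gives a reaction energy of -56.3 kcal/mol at B3LYP-D3(BJ)/def2-SVP and of -51.0 kcal/mol at B3LYP-D3(BJ)/def2-TZVP; the shift is +5.3 kcal/mol. Over 479 counted steps of this class, shifts run from +4.5 kcal/mol to +7.5 kcal/mol in eight cases of ten, with a median of +5.4 kcal/mol; among those counted, this step lies inside that span. On a further step of the class, add 5.4 kcal/mol to the value at B3LYP-D3(BJ)/def2-SVP, and the result estimates that step's reaction energy at B3LYP-D3(BJ)/def2-TZVP; 2.1 kcal/mol is the margin, that span's farthest reach from its median; it is the shift's spread that the margin measures: how near either level comes to the true value is another matter. On this step: -56.3 kcal/mol plus 5.4 kcal/mol gives -50.9 kcal/mol, against -51.0 kcal/mol at B3LYP-D3(BJ)/def2-TZVP, a gap of 0.1 kcal/mol, inside the margin.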